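`COC(=O)[C:2](C#N)=[N+:4]=[N-:3].CC(=O)O[CH:8]=[CH2:6]`

Student: When someone quotes "the barrier" of this cycloaddition, which number do they mean?

Tutor: Start with the ring of five atoms in which the bonds change: C2, N4 and N3 from one molecule, C8 and C6 from the other. The reactants are `COC(=O)[C:2](C#N)=[N+:4]=[N-:3]` and `CC(=O)O[CH:8]=[CH2:6]`. In the diazo compound C2 carries a methyl ester group and a cyano group, and is joined through N4 to the terminal N3. In the alkene C8 carries the acetoxy group, while C6 is the methylene end. Two bonds form: C2-C6 closes on the carbon side, and N3-C8 closes on the nitrogen side. C2-N4 drops to a single bond, and C6-C8 drops to a single bond as well. The product is `COC(=O)[C@@:2]1(C#N)[N:4]=[N:3][C@H:8](OC(C)=O)[CH2:6]1`, a ring of five atoms as drawn, with the ester and cyano groups still on C2.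

There is one saddle point for this step. How high does it lie, and above what? To say anything, we need a convention: barriers are counted from the separated molecules; unless something else is named they are given in electronic energy, in the gas phase, at ωB97M-V/def2-TZVP//B3LYP-D3(BJ)/def2-SVP.

With that settled, the calculation gives a barrier in electronic energy above the separated molecules at ωB97M-V/def2-TZVP//B3LYP-D3(BJ)/def2-SVP in the gas phase that comes to 23.4 kcal/mol.

Now the starting point of the count. Where else can the count begin when two molecules meet on their way to the saddle point? For the same saddle point one finds a barrier in electronic energy above the complex of the two partners at ωB97M-V/def2-TZVP//B3LYP-D3(BJ)/def2-SVP in the gas phase that comes to 25.7 kcal/mol. How far apart do the two zeros lie at the level of the geometries? There, counted from the complex of the two partners the barrier in electronic energy at B3LYP-D3(BJ)/def2-SVP in the gas phase is 4.3 kcal/mol higher than counted from the separated molecules. One caution: in a basis of this size each partner borrows the other's basis functions once the two are close, which lowers the complex and the transition state by a few kcal/mol against the separated molecules (basis-set superposition).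

Next, the level of theory. The geometries stay fixed and only the energy evaluated on them changes. What does each level make of the same climb? Set side by side, with the saddle point and the minima on both sides kept as optimised at B3LYP-D3(BJ)/def2-SVP, the barrier in electronic energy above the separated molecules in the gas phase comes to 18.7 kcal/mol at B3LYP-D3(BJ)/def2-SVP, 16.8 kcal/mol at B3LYP-D3(BJ)/6-31G(d), 22.4 kcal/mol at B3LYP-D3(BJ)/def2-TZVP, 24.2 kcal/mol at ωB97X-D/6-311+G(d,p) and 23.4 kcal/mol at ωB97M-V/def2-TZVP.

Each of these can also be read as a shift against the geometry's own level. Taking the other double-zeta basis, in electronic energy in the gas phase, the change from B3LYP-D3(BJ)/def2-SVP to B3LYP-D3(BJ)/6-31G(d)//B3LYP-D3(BJ)/def2-SVP lowers the barrier, counted from the separated molecules, by 1.9 kcal/mol. Keeping the functional and moving to the triple-zeta basis, in electronic energy in the gas phase, the change from B3LYP-D3(BJ)/def2-SVP to B3LYP-D3(BJ)/def2-TZVP//B3LYP-D3(BJ)/def2-SVP raises the barrier, counted from the separated molecules, by 3.6 kcal/mol. And with another functional, in electronic energy in the gas phase, the change from B3LYP-D3(BJ)/def2-SVP to ωB97X-D/6-311+G(d,p)//B3LYP-D3(BJ)/def2-SVP raises the barrier, counted from the separated molecules, by 5.4 kcal/mol.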